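How far does the barrier of this step differ from one level of theory to another, when the geometries stay the same?

Start with the ring of five reacting atoms at the saddle point of the step `CC(C)/[CH:8]=[S+:6]/[O-:9].C[C:2](C)=[CH:7]CC#N>>CC(C)[C@@H:8]1[S:6][O:9][C:2](C)(C)[C@H:7]1CC#N`: C8, S6, O9, C2 and C7, with C7 closing back onto C8. The step drawn here, read from left to right, is a 1,3-dipolar cycloaddition of a sulfine (a thiocarbonyl oxide) to an alkene. Read the drawing atom by atom. In the sulfine, C8 carries the isopropyl group, S6 carries the formal positive charge and O9 the formal negative one. In the alkene, C2 carries two methyl groups and C7 carries the cyanomethyl group. The new bonds are C8-C7 and O9-C2. C8-S6 drops to a single bond, and C7-C2 drops to a single bond. With cyanomethyl as the reference group, the saddle point is exo.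

The saddle point and the minima on both sides were optimised at B3LYP-D3(BJ)/def2-SVP, and each other level here is a single point on those geometries. So what does each level give for the barrier, and how far does each stand from the geometry's own level?

For the energies, barriers are counted from the separated molecules; unless something else is named they are given in electronic energy, in the gas phase, at B3LYP-D3(BJ)/def2-SVP. The climb to this saddle point comes out as a 5.8 kcal/mol barrier in electronic energy above the separated molecules at B3LYP-D3(BJ)/def2-SVP in the gas phase. Take away the dispersion term, keep the basis set, and on those same geometries the calculation gives a 17.9 kcal/mol barrier in electronic energy above the separated molecules at B3LYP/def2-SVP//B3LYP-D3(BJ)/def2-SVP in the gas phase. Next comes the other basis set, with the dispersion term back in place: a 6.9 kcal/mol barrier in electronic energy above the separated molecules at B3LYP-D3(BJ)/6-31G(d)//B3LYP-D3(BJ)/def2-SVP in the gas phase.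

And what of the two ends of the path, the product side against the reactant side? From the separated reactants to the product, the calculation arrives at a -46.7 kcal/mol reaction energy in electronic energy between the separate, relaxed molecules of the two sides at B3LYP-D3(BJ)/def2-SVP in the gas phase. Leaving out the dispersion term, on the same geometries, brings a -34.4 kcal/mol reaction energy in electronic energy between the separate, relaxed molecules of the two sides at B3LYP/def2-SVP//B3LYP-D3(BJ)/def2-SVP in the gas phase. The other basis set, on the same geometries, brings a -44.6 kcal/mol reaction energy in electronic energy between the separate, relaxed molecules of the two sides at B3LYP-D3(BJ)/6-31G(d)//B3LYP-D3(BJ)/def2-SVP in the gas phase.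

Now take the barrier again, level against level. For the dispersion term, at B3LYP-D3(BJ)/def2-SVP, in electronic energy, the D3(BJ) dispersion term lowers the barrier, counted from the separated molecules, by 12.2 kcal/mol. For the basis set, in electronic energy in the gas phase, the change from B3LYP-D3(BJ)/def2-SVP to B3LYP-D3(BJ)/6-31G(d)//B3LYP-D3(BJ)/def2-SVP raises the barrier, counted from the separated molecules, by 1.1 kcal/mol. Outside that comparison, ωB97M-V/def2-TZVP, which benchmarks usually find more accurate, gives this step a barrier of 16.5 kcal/mol and a reaction energy of -38.8 kcal/mol on the same geometries.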